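Look at the groups on the reacting atoms in this reaction as drawn: `[BH3-:9][NH3+:1].C/[N:6]=[CH:8]/CC1CCC1>>[BH2:9][NH2:1].C[NH:6][CH2:8]CC1CCC1`. As drawn, from left to right, this step is a transfer of two hydrogens from an amine borane to an imine. What sits on those atoms? In the amine borane, B9 carries a formal negative charge and three hydrogens, H9 among them. N1, bonded to B9, carries a formal positive charge and three hydrogens, H1 among them. And in the imine? N6 bears a methyl group and a double bond to C8. C8 bears one hydrogen and a methylene group, and that methylene links to a cyclobutane ring of four carbons. Which bonds change? H1 passes from N1 to N6: the H1-N1 bond breaks and the H1-N6 bond forms. H9 passes from B9 to C8: the B9-H9 bond breaks and the H9-C8 bond forms. C8-N6 drops to a single bond. What do you have on the right? N6 is an amine nitrogen carrying its methyl group, C8 and the former H1, and C8 carries the former H9 beside its own hydrogen. B9 and N1 are drawn neutral, each with two hydrogens.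

The level is B3LYP-D3(BJ)/def2-SVP throughout, and the kind of energy is electronic; a barrier is counted from the separated molecules; every structure stays as optimised in the gas phase; a solvent model changes the energy alone. This step's barrier is 4.6 kcal/mol in the gas phase and 14.6 kcal/mol in a conductor-like polarizable continuum model of acetonitrile, and the shift is +10.0 kcal/mol. Across the 117 steps counted in this class, this change of medium moves the barrier by +9.4 kcal/mol in the median; +6.9 kcal/mol to +11.1 kcal/mol covers eight of ten steps; this step is one of the counted; it lies within that span. As for a further step of this class, the barrier in the conductor-like model of acetonitrile is estimated as the one in the gas phase plus 9.4 kcal/mol, the margin being 2.5 kcal/mol (so far does the span reach from its median); what the margin covers is the shift's spread among the counted steps, not a model's error. Worked through for this step, 4.6 kcal/mol plus 9.4 kcal/mol equals 14.0 kcal/mol, while the conductor-like model of acetonitrile gives 14.6 kcal/mol, a distance of 0.6 kcal/mol, inside the margin; with nothing added the gap would be 10.0 kcal/mol. With the geometries unchanged, a better level, ωB97M-V/def2-TZVP, gives this step a gas-phase barrier of 11.6 kcal/mol.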